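`CCCCNc1ncc2c(n1)C[C@@H](c1ccccc1)C[C:4]2=[O:1].[RuH:3]<-1<-2<-3<-4<-56(<-[cH]7[cH]5[c]4([cH]1[cH]3[c]72C(C)C)C)<-[NH:5](CC[O]6)C`

The organic partner you asked about is a ketone, and it is bound to nothing in the drawing: its carbonyl carbon C4, doubly bonded to O1, belongs to a six-membered ring fused to a pyrimidine, with a butylamino group on the pyrimidine and a phenyl group on the carbocyclic ring, and it stands beside a ruthenium complex, as here: `CCCCNc1ncc2c(n1)C[C@@H](c1ccccc1)C[C:4]2=[O:1].[RuH:3]<-1<-2<-3<-4<-56(<-[cH]7[cH]5[c]4([cH]1[cH]3[c]72C(C)C)C)<-[NH:5](CC[O]6)C>>CCCCNc1ncc2c(n1)C[C@@H](c1ccccc1)C[C@H:4]2[OH:1].[Ru:3]<-1<-2<-3<-4<-56(<-[cH]7[c]5(C(C)C)[cH]4[cH]3[c]1([cH]72)C)[N:5](CC[O]6)C`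

The step is the reduction of a carbonyl group by a ruthenium hydride and the amine bound beside it.

Let us read the metal side first. At the start Ru3 holds cymene and an amino alkoxide. The arene lies side-on through its ring carbons, H3 sits directly on Ru3, and N5 carries H5 and a methyl group. An ethylene bridge links N5 to the alkoxide oxygen, which closes a five-membered ring through the metal.

The structures and energies were taken from OrbMol v2, a neural network potential.

Now look at the atoms that move. By the drawing, C4-H3 and O1-H5 form, and Ru3-H3 and N5-H5 break. The drawing leaves some questions open, and we can take them in turn.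

Do the partners drift apart at either end? The two drawn molecules form a single complex at the start and at the end.

Is there a stop along the way? The path runs through to the alcohol, and it is less sure that no ion pair, with the hydride alone moved, lies on the way behind a saddle point of its own.

What can we say of the shape at the outset and at the finish? Bond lengths at the start and the end are left out, as too few were checked. The drawing still tells us that at the finish C4 is a stereocentre in a secondary alcohol, and that N5 is an amide nitrogen on Ru3.

How far has each hydrogen travelled at the top? The hydride still bridges metal and carbon at the transition state, nearer to carbon, while the proton is on the move. At the top C4-H3 is 1.21 Å, and Ru3-H3 is 1.90 Å at the top. O1-H5 stands at 1.32 Å at the top, and N5-H5 comes to 1.18 Å at the top. At the top O1-C4 comes to 1.33 Å, and at the top Ru3-N5 measures 2.10 Å. The angle Ru3-H3-C4 measures 154° at the top, and at the top the angle N5-H5-O1 comes to 170°.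

That leaves the energies. OrbMol v2 aims to copy ωB97M-V/def2-TZVPD, and a small network trained at that level on similar steps corrected its electronic energies. The electronic energies hold no zero-point energy, and a hydrogen moves in this step. The zero is the first minimum, with gas-phase electronic energy.

The path crosses a saddle point 19.6 kcal/mol above the start.

Just one starting arrangement and conformer of the partners was followed.

Counted from the start, the final form is 7.0 kcal/mol higher.

Only this one step of the cycle was computed.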